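The forecaster could see the structures, the bonds that change, the level, the medium and the question asked; it could see no number of the calculation. The step as drawn is `CC(=O)OCc1cccc(-[n:5]2[n:7][c:2](C)[o:1][c:4]2=O)c1>>CC(=O)OCc1cccc([N-:5][N+:7]#[C:2]C)c1.O=[C:4]=[O:1]`. As drawn, from left to right, this step is a loss of carbon dioxide from a 1,3,4-oxadiazol-2(3H)-one to a nitrile imine.

The reactant carries a five-membered ring of one oxygen, two nitrogens and two carbons. Within it, O1 links C2 to C4 and N7 links C2 to N5. C2 bears a methyl group, C4 bears the carbonyl oxygen, and N5 bears the aryl ring, whose meta position carries the side chain with the ester group. In the same step C2-O1 and N5-C4 break. O1 and C4 depart with the carbonyl oxygen as carbon dioxide. The aryl fragment keeps N5, N7 and C2, drawn with a triple bond between C2 and N7 and a negative charge on N5.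

From these structures the forecaster reasoned that opening a stabilised ring to a reactive dipole would be uphill or nearly so. It expected a barrier of the kind reached only under strong heating. The forecaster argued that a dipole lying above the ring in energy would give a transition state resembling the products, with both breaking bonds stretched. The forecaster concluded that the transition state would be late. The forecaster reasoned that C2-O1 would stretch the further, being an ordinary ether-type bond to a carbon that had to become linear and triply bonded to N7. N5-C4 was thought to be carbamate-like and reinforced by conjugation with the carbonyl oxygen, and it was expected to lag somewhat. The forecaster pictured a definite distance for each bond at the transition state, with the carbon-oxygen distance expected to exceed the nitrogen-carbon one.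

In the calculation, the path runs in one stage, and the saddle point has a single imaginary frequency of 330i cm-1. Of the stretching of the two breaking bonds in the imaginary mode, C2-O1 makes up 63%.

The carbon-oxygen bond runs from a C2-O1 distance of 1.36 Å at the reactant end of the path to a C2-O1 distance of 2.32 Å at the transition state. The forecast of 2.02 Å for C2-O1 is 0.30 Å shorter than the calculated value. The nitrogen-carbon bond of the ring runs from an N5-C4 distance of 1.38 Å at the reactant end of the path to an N5-C4 distance of 1.75 Å at the transition state. For this second distance, the forecast of 1.86 Å for N5-C4 is 0.11 Å longer than the calculated value and counts as a hit.

Turning to the bonding, bond orders are Wiberg bond orders in the IAO basis and charges are IAO charges, at B3LYP-D3(BJ)/def2-SVP. Of the two breaking bonds, the bond order of N5-C4 at the transition state, 0.54, is larger than that of C2-O1, 0.14. The remaining bonds of the ring atoms show C2-N7 with a bond order of 2.24 at the transition state, C4-O1 with a bond order of 1.61 and N7-N5 with a bond order of 1.24. O1 carries a charge of -0.30 e on O1 at the reactant end of the path, then a charge of -0.49 e on O1 at the transition state. N5 carries a charge of -0.05 e on N5 at the reactant end of the path, then a charge of -0.15 e on N5 at the transition state. C2-O1 has covered 87% of the way to its product bond order, and N5-C4 has covered 53% of the way to its product bond order. On average the two breaking bonds stand at 70% of their change in bond order. As for the position of the saddle point along the path, the blind forecast that the transition state would be late holds: the transition state is late.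

The energy of the step comes next. Energies are given in electronic energy with zero-point energy at ωB97M-V/def2-TZVP//B3LYP-D3(BJ)/def2-SVP in the gas phase, unless something else is named, and a barrier is counted from the minimum at the reactant end of the path. Between the two ends, the calculation arrives at a reaction energy in electronic energy with zero-point energy between the minima at the two ends of the path at ωB97M-V/def2-TZVP//B3LYP-D3(BJ)/def2-SVP in the gas phase that comes to 40.8 kcal/mol. Going from the gas phase to the SMD (solvation model based on density) continuum model of acetonitrile at B3LYP-D3(BJ)/def2-SVP, in electronic energy, lowers the barrier, counted from the reactant at its lowest located minimum, by 4.0 kcal/mol. Going from the gas phase to the SMD (solvation model based on density) continuum model of toluene at B3LYP-D3(BJ)/def2-SVP, in electronic energy, lowers the barrier, counted from the reactant at its lowest located minimum, by 1.9 kcal/mol. The barrier in electronic energy with zero-point energy above the minimum at the reactant end of the path in the gas phase, always with the saddle point and the minima on both sides as optimised at B3LYP-D3(BJ)/def2-SVP, comes to 49.8 kcal/mol at B3LYP-D3(BJ)/def2-SVP, 51.3 kcal/mol at B3LYP/6-31G(d), 54.9 kcal/mol at M06-2X/def2-TZVP, 53.3 kcal/mol at ωB97X-D/6-311+G(d,p) and 55.4 kcal/mol at ωB97M-V/def2-TZVP. The blind forecast of 37.0 kcal/mol for the barrier in electronic energy with zero-point energy above the minimum at the reactant end of the path at ωB97M-V/def2-TZVP//B3LYP-D3(BJ)/def2-SVP in the gas phase lies 18.4 kcal/mol under the calculated value.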